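`CC(C)[C:1]#[N+:6][O-:4].C[C:5]#[C:9]CO>>CC(C)[c:1]1[n:6][o:4][c:5](C)[c:9]1CO`

`CC(C)[C:1]#[N+:6][O-:4].CC[C:9]#[C:5]C>>CC[c:9]1[c:1](C(C)C)[n:6][o:4][c:5]1C`

One class holds both reactions shown: taken from left to right as drawn, either one is a 1,3-dipolar cycloaddition of a nitrile oxide to an alkyne.

One group separates the two structures: C9 carries a hydroxymethyl group in the hydroxymethyl member and an ethyl group in the ethyl member. The left-hand side of each reaction holds two molecules: the nitrile oxide, with its chain of C1, N6 and O4, and an alkyne, whose triple bond joins C5 to C9. The nitrile oxide is the same in both members, and C5 carries a methyl group in both alkynes. The right-hand side of each reaction holds one molecule, with a ring of five atoms: C1, N6, O4, C5 and C9. Two bonds are new there, in both members. C1-C9 forms and O4-C5 forms, and these close the ring. The triple bonds of the left-hand side, C1-N6 and C9-C5, are gone, and each of those atom pairs stays bonded within the ring. The plus charge on N6 and the minus charge on O4 are gone as well. The changed group sits directly on C9 on both sides, an atom with a part in two of these bond changes: on the left it is an end of the alkyne triple bond, and on the right it is a ring carbon between C1 and C5. The oxygen of the hydroxymethyl member and the end carbon of the ethyl member stand one atom further off.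

A difference of 1.0 kcal/mol or less is too close to call; above that, the lower reaction energy is the more negative or less positive one; reactants and products keep their gas-phase structures, and the solvent model is applied to these in a single-point calculation; only the medium changes; the reaction energies stay electronic and at B3LYP-D3(BJ)/def2-SVP; either member's reaction energy is a difference between the separate, relaxed molecules of the two sides: right-hand side less left-hand side.

In the gas phase the reaction energy of the hydroxymethyl member is -83.0 kcal/mol and that of the ethyl member -79.6 kcal/mol; the hydroxymethyl member's reaction energy is the lower of the two, by 3.4 kcal/mol.

The hydroxymethyl member has a reaction energy of -81.8 kcal/mol in a conductor-like polarizable continuum model of toluene, the ethyl member one of -78.5 kcal/mol; the difference comes to 3.3 kcal/mol, and the lower value belongs to the hydroxymethyl member.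

The ethyl member's reaction energy less the hydroxymethyl member's equals the energy of an exchange on paper, in which the ethyl member's reaction runs forwards and the hydroxymethyl member's backwards.

The hydroxymethyl member's reaction energy shifts by +1.2 kcal/mol between the gas phase and the conductor-like model of toluene; the ethyl member's shifts by +1.1 kcal/mol; with its sign, the difference is +3.4 kcal/mol before and +3.3 kcal/mol after the change, 0.1 kcal/mol apart.

For this class the count runs over 245 pairs, which draw on 172 reactions: one reaction energy shifts by 1.2 kcal/mol and a pair's difference by 0.2 kcal/mol (median sizes); in eight pairs out of ten the difference changes by 0.4 kcal/mol at most; of 156 pairs with a lower member in the gas phase, that member is still the lower in the conductor-like model of toluene in 147, the other one in none, and the call is too close in 9; this pair is one of the pairs counted for the class.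

On a further pair from this class, no correction is applied: the difference in the gas phase is taken over in the conductor-like model of toluene, and eight times out of ten that misses by 0.4 kcal/mol or less; the lower member stays the lower in 147 of 156 pairs that can be ranked; for a single reaction energy the median shift is 1.2 kcal/mol: at least twice a difference's 0.2 kcal/mol; agreement between the two settings is counted; the accuracy of the continuum model is a separate matter.

This pair: a change of 0.1 kcal/mol in the difference, within the 0.4 kcal/mol that covers eight pairs in ten; in the gas phase as in the conductor-like model of toluene, the lower reaction energy belongs to the hydroxymethyl member.

How often such an estimate holds was counted on some computed cases of the class; for further cases it may hold less often.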